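The bonds that have to be made and broken are named by the atom labels in `N#Cc1ccc([C@@:8]2(C(F)(F)F)[CH2:6][C:9](=O)[O:7]2)cc1>>N#Cc1ccc([C:8](C(F)(F)F)=[CH2:6])cc1.O=[C:9]=[O:7]`. As drawn, from left to right, this step is a loss of carbon dioxide from a beta-lactone ([2+2] cycloreversion to an alkene). Two bonds have to break: C6-C9, which joins the methylene carbon to the carbonyl carbon, and C8-O7, which joins the substituted ring carbon to the ring oxygen. No pair of atoms is newly joined on the product side. Instead, C6-C8, a single bond in the reactant, rises to a double bond, and O7-C9, the single bond of the ester link, also rises to a double bond. The reactant is one neutral molecule, built on a four-membered ring that contains one oxygen atom and a carbonyl group. Its carbon C8 is a stereocentre and carries a trifluoromethyl group and a phenyl ring with a cyano group in the para position. C6 carries two hydrogens, and C9 carries the carbonyl oxygen, which has no label. The product side holds two molecules. One is the alkene `[CH2:6]=[C:8](c1ccc(C#N)cc1)C(F)(F)F`, with C6 as its methylene end and both substituents on C8, which is no stereocentre in the drawing. The other is carbon dioxide, `O=[C:9]=[O:7]`, whose carbon C9 bears O7 and the former carbonyl oxygen, each by a double bond. A single level serves throughout, B3LYP-D3(BJ)/def2-SVP in the gas phase, for geometries and harmonic frequencies too; the class is one in which one molecule becomes two; a reaction energy here is the product side's energy less the reactant side's, taken between the separate, relaxed molecules of the two sides; 298.15 K, every species an ideal gas at 1 atm. The correction of this step is -13.1 kcal/mol: its reaction energy is -10.8 kcal/mol in electronic energy and -23.9 kcal/mol in free energy. By itself the entropy term is -11.7 kcal/mol: each of the two products has translation and rotation of its own, where the one reactant had a single share; the rest of the correction, -1.4 kcal/mol, is zero-point energy and thermal enthalpy. Across all classes, over 8,144 computed steps in which one molecule becomes two (none larger than 24 non-hydrogen atoms), the corrections centre on a median of -15.1 kcal/mol, with four in five between -17.1 kcal/mol and -13.3 kcal/mol; so a step of no known class is estimated by its electronic reaction energy less 15.1 kcal/mol, with 2.0 kcal/mol as the margin. That margin comes from the steps counted, most of which lose a small molecule, and does not hold for every class: many steps that split a molecule take off about 18 kcal/mol. For the 172 steps counted in this class alone the correction has a median of -13.4 kcal/mol and spans -14.3 kcal/mol to -13.1 kcal/mol in four cases of five; this step lies at the upper end of that range. The class's rule gives a further step's reaction energy in free energy as its electronic reaction energy less 13.4 kcal/mol, give or take 0.9 kcal/mol, as far as that range reaches from the median; the margins told here describe the correction's spread, not the reaction energy's accuracy. For this step the coarser estimate is -25.9 kcal/mol, the computed value -23.9 kcal/mol: 2.0 kcal/mol away, inside the coarser rule's margin of 2.0 kcal/mol. With the class's median instead, -10.8 kcal/mol less 13.4 kcal/mol makes -24.2 kcal/mol, 0.3 kcal/mol away from the computed -23.9 kcal/mol, inside the class's margin of 0.9 kcal/mol; on this step the class's rule is the closer of the two.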